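What happens to the hydrogen in this nitrophenyl triene, and how far do I correct the barrier of a further reaction of the same kind?

Start with the groups on the reacting atoms in `O=[N+]([O-])c1ccc([CH2:11]/[CH:1]=[CH:6]\[CH:4]=[CH:2]/[CH:8]=[CH2:3])cc1>>O=[N+]([O-])c1ccc(/[CH:11]=[CH:1]/[CH:6]=[CH:4]\[CH:2]=[CH:8]/[CH3:3])cc1`. C11 is a methylene carbon: it bears H11, a second hydrogen, a benzene ring with a nitro group para to C11, and the chain through C1. C3 stands at the far end of that chain, a terminal methylene carbon with two hydrogens and a double bond to C8.

The step drawn here, read from left to right, is a [1,7]-sigmatropic hydrogen shift.

Now follow the chain. Seven carbons run from one reacting atom to the other, in the sequence C11, C1, C6, C4, C2, C8, C3. As drawn, the chain holds three double bonds, C1-C6, C4-C2 and C8-C3, and the first two of these are drawn cis. Each of C1, C6, C4, C2 and C8 carries one hydrogen and no other group. The benzene ring and the nitro group take part in none of the bond changes.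

One bond breaks and one forms: H11-C11 breaks, and H11-C3 forms. H11 is the one atom that changes its partner. The other changes lie along the chain. C11-C1 rises to a double bond, as do C6-C4 and C2-C8. C1-C6, C4-C2 and C8-C3 each drop to a single bond.

New in the product are a methyl group at C3, which now bears the former H11, and a trans double bond between C11 and C1 on the benzene ring, with one hydrogen left on C11.

B3LYP-D3(BJ)/def2-SVP, gas phase, for energies, geometries and harmonic frequencies alike; in this class one molecule passes through the saddle point, and both barriers count from the reactant at its lowest located minimum. Vibrations keep half a quantum each even at absolute zero: the zero-point energy; its change on the way to the saddle point goes into the barrier. The barrier goes from 17.8 kcal/mol in electronic energy to 15.2 kcal/mol with zero-point energy: by -2.6 kcal/mol. Four in five of 333 counted reactions of the class show a correction from -3.0 kcal/mol to -2.2 kcal/mol, median -2.6 kcal/mol. What to try on a further reaction of the class: take off 2.6 kcal/mol, allow a margin of 0.4 kcal/mol; at least four cases in five stayed inside that. 17.8 kcal/mol less 2.6 kcal/mol leaves 15.2 kcal/mol; computed: 15.2 kcal/mol; the gap, 0.0 kcal/mol, lies inside the margin.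

How often such an estimate holds was counted on some computed cases of the class; for further cases it may hold less often.

On the same geometries the more reliable ωB97M-V/def2-TZVP gives this step an electronic barrier of 24.9 kcal/mol.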